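Look at what sits on the reacting atoms in this reaction: `COC(=O)[C:1](C#N)=[N+:9]=[N-:3].COC(=O)O[CH:6]=[CH2:7]>>COC(=O)O[C@@H:6]1[N:3]=[N:9][C@@:1](C#N)(C(=O)OC)[CH2:7]1`. On the left, C1 carries an ester group and a cyano group, and it is bonded to N9, the central nitrogen of the diazo unit, with N3 at the end of that unit. In the alkene, C6 bears the oxygen of a methyl carbonate group, and C7 is a plain methylene end. The step drawn here, read from left to right, is a 1,3-dipolar cycloaddition of a diazo compound to an alkene. Which bonds have to change? Count them in the drawing: C1-C7 forms, N3-C6 forms, and a ring of five atoms closes in the product. C1-N9 drops to a single bond, and so does C7-C6.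

The saddle point and the minima on both sides were optimised at B3LYP-D3(BJ)/def2-SVP, and every other level in this case is a single point on those geometries. At the saddle point the reacting atoms form a ring of five atoms, and the arrangement is s-cis: the non-reacting carbonyl group on C1 has its oxygen on the same side of its bond to C1 as the double bond C1-N9. Two questions are open for you now. How high is the barrier at each level? And how far do the levels differ for this one saddle point?

Unless the sentence names something else, read every energy as electronic energy at B3LYP-D3(BJ)/def2-SVP in the gas phase and every barrier as measured from the separated molecules. Reaching the saddle point means crossing a barrier of 18.5 kcal/mol in electronic energy above the separated molecules at B3LYP-D3(BJ)/def2-SVP in the gas phase. What do you get from the first single point? You get a barrier of 20.0 kcal/mol in electronic energy above the separated molecules at M06-2X/6-31G(d)//B3LYP-D3(BJ)/def2-SVP in the gas phase. The second single point brings a barrier of 21.3 kcal/mol in electronic energy above the separated molecules at PBE0-D3(BJ)/def2-TZVP//B3LYP-D3(BJ)/def2-SVP in the gas phase. The third carries a barrier of 23.4 kcal/mol in electronic energy above the separated molecules at ωB97M-V/def2-TZVP//B3LYP-D3(BJ)/def2-SVP in the gas phase.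

Now turn to the product side of the step. On the optimised structures you start with a -23.4 kcal/mol reaction energy in electronic energy between the separate, relaxed molecules of the two sides at B3LYP-D3(BJ)/def2-SVP in the gas phase. The first single point gives a -32.0 kcal/mol reaction energy in electronic energy between the separate, relaxed molecules of the two sides at M06-2X/6-31G(d)//B3LYP-D3(BJ)/def2-SVP in the gas phase. From the second you have a -28.2 kcal/mol reaction energy in electronic energy between the separate, relaxed molecules of the two sides at PBE0-D3(BJ)/def2-TZVP//B3LYP-D3(BJ)/def2-SVP in the gas phase. The third brings a -29.4 kcal/mol reaction energy in electronic energy between the separate, relaxed molecules of the two sides at ωB97M-V/def2-TZVP//B3LYP-D3(BJ)/def2-SVP in the gas phase.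

What is the shift in the barrier at each level? Take them in the same order. Set against B3LYP-D3(BJ)/def2-SVP, M06-2X/6-31G(d)//B3LYP-D3(BJ)/def2-SVP raises the barrier, counted from the separated molecules, by 1.5 kcal/mol; both barriers are in electronic energy in the gas phase. And the second single point? Set against B3LYP-D3(BJ)/def2-SVP, PBE0-D3(BJ)/def2-TZVP//B3LYP-D3(BJ)/def2-SVP raises the barrier, counted from the separated molecules, by 2.8 kcal/mol; both barriers are in electronic energy in the gas phase. And the third? Set against B3LYP-D3(BJ)/def2-SVP, ωB97M-V/def2-TZVP//B3LYP-D3(BJ)/def2-SVP raises the barrier, counted from the separated molecules, by 4.9 kcal/mol; both barriers are in electronic energy in the gas phase.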